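`C[C:9](=[O:8])[C:3](CC#N)=[C:4]=[O:1].C[CH:6]=[O:7]>>C[C:9]1=[C:3](CC#N)[C:4](=[O:1])[O:7][C@@H:6](C)[O:8]1`

`C[C:9](=[O:8])[C:3](CC#N)=[C:4]=[O:1].[CH2:6]=[O:7]>>C[C:9]1=[C:3](CC#N)[C:4](=[O:1])[O:7][CH2:6][O:8]1`

Taken from left to right as drawn, the one reaction is a [4+2] cycloaddition of an alpha-oxoketene with a carbonyl compound to a 1,3-dioxin-4-one and so is the other.

One group separates the two drawings: the methyl member carries a methyl group on C6, and at that position the hydrogen member carries a hydrogen. On the left-hand side of each reaction stand two molecules. One, shared by both members, is an alpha-oxoketene in which the ketone carbon C9, double-bonded to O8, is joined to C3, and C3 is double-bonded to the ketene carbon C4, which bears O1. The other is the carbonyl compound with its double bond C6-O7: in the methyl member C6 bears the methyl group and one hydrogen, in the hydrogen member two hydrogens. On the right-hand side of each reaction stands one molecule, with a six-membered ring of O8, C9, C3, C4, O7 and C6. Two bonds are new there: O8-C6 forms, and C4-O7 forms. C6-O7 drops to a single bond, O8-C9 drops to a single bond, and C3-C4 drops to a single bond, while C9-C3 rises to a double bond. No link between two atoms is lost outright. On both sides the changed group stands directly on C6, an atom whose bonds change; in the ring that atom lies between O7 and O8.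

A reaction energy is, for both members, the difference between the separate, relaxed molecules of the two sides, left-hand side subtracted from right-hand side; structures are not part of the comparison: reactants and products are those optimised at B3LYP-D3(BJ)/def2-SVP for both levels; lower means more negative or less positive, and a lower member is named only where the two differ by more than 1.0 kcal/mol; gas phase and electronic energy are common to the four reaction energies.

At B3LYP/def2-SVP the reaction energy of the methyl member is -31.3 kcal/mol and that of the hydrogen member -34.4 kcal/mol; the hydrogen member's reaction energy is the lower of the two, by 3.1 kcal/mol.

The methyl member has a reaction energy of -36.9 kcal/mol at B3LYP-D3(BJ)/def2-SVP, the hydrogen member one of -39.1 kcal/mol; the difference comes to 2.2 kcal/mol, and the lower value belongs to the hydrogen member.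

Run the hydrogen member's reaction forwards and the methyl member's backwards, on paper: the energy of that exchange is the hydrogen member's reaction energy less the methyl member's.

From B3LYP/def2-SVP to B3LYP-D3(BJ)/def2-SVP, -5.6 kcal/mol is the shift of the methyl member's reaction energy and -4.7 kcal/mol that of the hydrogen member's; that takes the difference from -3.1 kcal/mol to -2.2 kcal/mol: a change of 0.9 kcal/mol.

In this class, where 824 pairs of 468 reactions are counted, one reaction energy shifts by 5.6 kcal/mol and a pair's difference by 0.5 kcal/mol (median sizes); in eight pairs out of ten the difference changes by 1.1 kcal/mol at most; a lower member is named at B3LYP/def2-SVP in 568 pairs; at B3LYP-D3(BJ)/def2-SVP that member stays lower in 499, gives way in 1, and the call is too close in 68; this pair is part of that count.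

On a further pair from this class, the difference at B3LYP/def2-SVP is kept as the estimate at B3LYP-D3(BJ)/def2-SVP, with 1.1 kcal/mol either way covering eight cases out of ten; the ranking is kept in 499 of 568 ranked pairs; the 0.5 kcal/mol of a difference compares with 5.6 kcal/mol for a reaction energy on its own: at least double; the counts compare one setting with the other and give no verdict on either level.

This pair: a change of 0.9 kcal/mol in the difference, within the 1.1 kcal/mol that covers eight pairs in ten; and the hydrogen member keeps the lower reaction energy from B3LYP/def2-SVP to B3LYP-D3(BJ)/def2-SVP.

How often such an estimate holds was counted on some computed cases of the class; for further cases it may hold less often.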